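In `N#Cc1cccc(-c2ccc[c:5]([N+:1]#[C-:3])c2)c1>>N#Cc1cccc(-c2ccc[c:5]([C:3]#[N:1])c2)c1`, the bond C5-C3 forms. In the same step, the bond C5-N1 breaks. As drawn, from left to right, this step is a rearrangement of an isocyanide to a nitrile.

The reactant is a biphenyl: two six-membered carbon rings joined by one single bond between ring carbons. Each ring carries one substituent, placed meta to that link. On one ring the substituent is a cyano group, attached through its carbon. On the other ring it is an isocyano group, attached through its nitrogen: ring carbon C5 holds N1, and N1 is triple-bonded to the terminal atom C3. The drawing places a formal positive charge on N1 and a formal negative charge on C3. C5 bears no hydrogen. Each of the two ring carbons next to C5 bears a hydrogen, and one of them lies between C5 and the ring carbon of the link. The atoms N1 and C3 are triple-bonded to each other on both sides of the arrow. The cyano group on the other ring and the link between the rings are also drawn alike on both sides. In the product, C3 is the attachment atom of a cyano group, held to the ring carbon C5 by the new bond, with N1 as its terminal atom, and neither atom carries a formal charge. The two rings now bear the same substituent at the same position, and reactant and product are isomers.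

Both barriers are electronic energies in the gas phase, counted from the reactant at its lowest located minimum, on geometries from B3LYP-D3(BJ)/def2-SVP. This step's barrier is 42.2 kcal/mol at B3LYP-D3(BJ)/def2-SVP and 37.1 kcal/mol at ωB97M-V/def2-TZVP: it moves by -5.1 kcal/mol. Over 192 steps of the class, computed alike, that change has a median of -5.0 kcal/mol; its middle eight tenths run from -5.7 kcal/mol to -4.8 kcal/mol: this step lies inside that span. The barrier at B3LYP-D3(BJ)/def2-SVP with the class's median added came within 0.7 kcal/mol of the barrier at ωB97M-V/def2-TZVP in eight of ten or more of these steps: allow for as much on a next step of the class. For this step too the sum came within the allowance: 37.2 kcal/mol, 0.1 kcal/mol from its barrier at ωB97M-V/def2-TZVP.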